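`F[C:5]1=[CH:1][CH2:9][CH:2]=[CH:3][CH2:4]1`

The group to look at sits on C5, and C5 is bonded directly to C4, one of the two ring carbons that lose a hydrogen. In the fluoro member, `F[C:5]1=[CH:1][CH2:9][CH:2]=[CH:3][CH2:4]1`, that group is a fluorine; in the 4-chlorophenyl member, `Clc1ccc([C:5]2=[CH:1][CH2:9][CH:2]=[CH:3][CH2:4]2)cc1`, it is an aryl ring with a chlorine at its para position. Everything else is the same six-membered ring with two double bonds and two methylene carbons, C4 and C9, set opposite each other. C1 stands between C5 and C9. The change to follow, drawn for the fluoro member, is `F[C:5]1=[CH:1][CH2:9][CH:2]=[CH:3][CH2:4]1>>F[c:5]1[cH:1][cH:9][cH:2][cH:3][cH:4]1.[H][H]`. C4-H4 breaks, H9-C9 breaks, the new bond H9-H4 forms, and a benzene ring stays behind. C5 itself neither gains nor loses a substituent.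

The forecaster pictured a cyclic transition state with the carbon framework partway to the benzene ring. The forecaster reasoned that a conjugating aryl group should spread the electronic change over a wider pi system. It judged that the para chlorine would change this only slightly. The forecaster thought that fluorine would extend no delocalization and that its weak pi donation would be worth more in the starting ring. The forecaster concluded that the 4-chlorophenyl member would have the lower barrier. It expected the gap to be small for a single group on a step of this kind.

Unless something else is named, an energy here is an electronic energy at ωB97M-V/def2-TZVP on geometries from B3LYP-D3(BJ)/def2-SVP in the gas phase, and a barrier is counted from the reactant at its lowest located minimum. On the order of the pair, the blind forecast that the 4-chlorophenyl member would have the lower barrier holds: the barrier in electronic energy above the reactant at its lowest located minimum at ωB97M-V/def2-TZVP//B3LYP-D3(BJ)/def2-SVP in the gas phase for the 4-chlorophenyl member, 49.2 kcal/mol, is lower than that for the fluoro member, 53.7 kcal/mol. The blind forecast of 1.5 kcal/mol for the gap by which the 4-chlorophenyl member would lie below the other, both barriers taken in electronic energy above the reactant at its lowest located minimum at ωB97M-V/def2-TZVP//B3LYP-D3(BJ)/def2-SVP in the gas phase, came out 3.0 kcal/mol too small. Side by side in the calculation, the barrier in electronic energy above the reactant at its lowest located minimum at ωB97M-V/def2-TZVP//B3LYP-D3(BJ)/def2-SVP in the gas phase of the 4-chlorophenyl member lies 4.5 kcal/mol below that of the fluoro member.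

That leaves the two transition states. A chemist starting from the group on C5 asks about C4-H4 next, then its partner H9-C9 across the ring. By bond order is meant the Wiberg bond order in the IAO basis, by charge the IAO charge, at B3LYP-D3(BJ)/def2-SVP. C4-H4 and H9-C9 are about equally far along at the transition state of the fluoro member, and at the transition state of the 4-chlorophenyl member, H9-C9 and C4-H4 are about equally far along. Across the pair, the two members are about the same in the share of its change in bond order that H9-H4 has made, the share of its change in bond order that H9-C9 has made, the share of its change in bond order that C4-H4 has made, the charge on H9, the charge on C9 and the charge on H4, all at the transition state. On the position along the path, the transition state is central in both members. Turning to the ring carbon beside the group, the charge on C4 at the transition state of the fluoro member, -0.19 e, is more negative than that at the transition state of the 4-chlorophenyl member, -0.16 e.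

Then comes the far side of the step, with hydrogen gone and the ring finished: the reaction energy in electronic energy between the separate, relaxed molecules of the two sides at ωB97M-V/def2-TZVP//B3LYP-D3(BJ)/def2-SVP in the gas phase for the fluoro member, 2.4 kcal/mol, is higher than that for the 4-chlorophenyl member, 0.6 kcal/mol. A last pair of barriers closes the comparison: the barrier in electronic energy above the reactant at its lowest located minimum at B3LYP-D3(BJ)/def2-SVP in the gas phase for the fluoro member, 50.2 kcal/mol, is higher than that for the 4-chlorophenyl member, 46.0 kcal/mol.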